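In `CO[B:3](OC)[CH2:7]/[CH:2]=[CH:4]/Cl` the boron atom B3 carries two methoxy groups and the methylene carbon C7. C7 is joined to C2, and C2 is doubly bonded to C4, which bears a chlorine. The partner `C[CH:1]=[O:9]` is an aldehyde whose carbonyl carbon C1 carries a methyl group and is doubly bonded to O9. To reach `CO[B:3](OC)[O:9][C@H:1](C)[C@H:4](Cl)[CH:2]=[CH2:7]`, C4-C1 forms, B3-O9 forms and C7-B3 breaks. In the same step C2-C7 rises to a double bond, C4-C2 drops to a single bond and O9-C1 drops to a single bond. At the saddle point the reacting atoms make up a ring of six atoms in a chair shape.

The forecaster reasoned that the two methoxy groups feed lone-pair density into the empty orbital on boron and that this should damp its Lewis acidity and push the barrier up. The chlorine was expected to take some nucleophilicity from the allyl terminus, and the forecaster thought that lone-pair donation into the alkene would partly offset this. The aldehyde was thought to be an unhindered and reasonably electrophilic partner. For the reaction energy the forecaster argued that a carbon-boron bond and a weak carbon-oxygen pi bond would be traded for a strong boron-oxygen bond and a new carbon-carbon sigma bond. It reasoned that moving the chlorine from the alkene to a saturated carbon should cost some conjugative stabilisation.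

For the energies, the level is ωB97M-V/def2-TZVP//B3LYP-D3(BJ)/def2-SVP in the gas phase and the energies are given in electronic energy, unless something else is named; a barrier is counted from the separated molecules. The calculation finds an 8.2 kcal/mol barrier in electronic energy above the separated molecules at ωB97M-V/def2-TZVP//B3LYP-D3(BJ)/def2-SVP in the gas phase. On the height of the saddle point, the blind forecast of 12.0 kcal/mol for the barrier in electronic energy above the separated molecules at ωB97M-V/def2-TZVP//B3LYP-D3(BJ)/def2-SVP in the gas phase came out 3.8 kcal/mol too high. Across the whole step the computed change is a reaction energy of -43.7 kcal/mol in electronic energy between the separate, relaxed molecules of the two sides at ωB97M-V/def2-TZVP//B3LYP-D3(BJ)/def2-SVP in the gas phase. The blind forecast of -26.0 kcal/mol for the reaction energy in electronic energy between the separate, relaxed molecules of the two sides at ωB97M-V/def2-TZVP//B3LYP-D3(BJ)/def2-SVP in the gas phase came out 17.7 kcal/mol too high.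

The same saddle point can be quoted in other kinds of energy. With vibrational zero-point terms included it becomes a 10.3 kcal/mol barrier in electronic energy with zero-point energy above the separated molecules at ωB97M-V/def2-TZVP//B3LYP-D3(BJ)/def2-SVP in the gas phase. The thermal step beyond that leads to an 8.8 kcal/mol barrier in enthalpy above the separated molecules at ωB97M-V/def2-TZVP//B3LYP-D3(BJ)/def2-SVP in the gas phase. The free energy of activation is the difference in free energy between the saddle point and the chosen starting point, with the thermal and entropic terms of both included at a stated temperature and standard state. In the plain harmonic treatment the optimised structures yield a 25.3 kcal/mol barrier in free energy (harmonic, 1 atm) above the separated molecules at ωB97M-V/def2-TZVP//B3LYP-D3(BJ)/def2-SVP in the gas phase. A different handling of the low modes gives a 24.8 kcal/mol barrier in free energy (low modes after Grimme, 1 atm) above the separated molecules at ωB97M-V/def2-TZVP//B3LYP-D3(BJ)/def2-SVP in the gas phase. A change of standard state on top of that leaves a 22.9 kcal/mol barrier in free energy (low modes after Grimme, 1 M) above the separated molecules at ωB97M-V/def2-TZVP//B3LYP-D3(BJ)/def2-SVP in the gas phase.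

The level of theory is the next thing to vary: on the geometries optimised at B3LYP-D3(BJ)/def2-SVP, the saddle point's and those of the minima on both sides, the barrier in electronic energy above the separated molecules in the gas phase comes to 1.2 kcal/mol at B3LYP-D3(BJ)/def2-SVP, 1.5 kcal/mol at M06-2X/6-31G(d), 6.1 kcal/mol at M06-2X/def2-TZVP, -1.5 kcal/mol at PBE0-D3(BJ)/def2-SVP and 8.2 kcal/mol at ωB97M-V/def2-TZVP. Among the single points, set against B3LYP-D3(BJ)/def2-SVP, M06-2X/def2-TZVP//B3LYP-D3(BJ)/def2-SVP raises the barrier, counted from the separated molecules, by 4.9 kcal/mol, both in electronic energy in the gas phase. With the other small-basis functional, set against B3LYP-D3(BJ)/def2-SVP, PBE0-D3(BJ)/def2-SVP//B3LYP-D3(BJ)/def2-SVP lowers the barrier, counted from the separated molecules, by 2.6 kcal/mol, both in electronic energy in the gas phase. The medium comes at the end, and going from the gas phase to the SMD (solvation model based on density) continuum model of toluene at B3LYP-D3(BJ)/def2-SVP, in electronic energy, raises the barrier, counted from the separated molecules, by 1.7 kcal/mol. For the second solvent, going from the gas phase to the SMD (solvation model based on density) continuum model of acetonitrile at B3LYP-D3(BJ)/def2-SVP, in electronic energy, raises the barrier, counted from the separated molecules, by 2.1 kcal/mol.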